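The groups at the reacting atoms can be read straight off the drawing: `Cl[C:8]#[N+:5][O-:1].COc1ccc(C[C:2]#[CH:6])cc1>>COc1ccc(C[c:2]2[c:8](Cl)[n:5][o:1][cH:6]2)cc1`. As drawn, from left to right, this step is a 1,3-dipolar cycloaddition of a nitrile oxide to an alkyne. Chlorine sits on C8, the carbon of the nitrile oxide `[O-:1][N+:5]#[C:8]Cl`. That carbon has a triple bond to N5, which carries the formal plus charge, and N5 is joined to O1, which carries the formal minus charge. Chlorine is the one substituent on this small molecule. The partner, `[CH:6]#[C:2]Cc1ccc(OC)cc1`, is a terminal alkyne. Its end carbon C6 carries a plain hydrogen, and C2 carries a methylene group. That methylene group links the triple bond to a benzene ring with a methoxy group in the para position. The benzene ring and its methoxy group stand apart from the bond changes as drawn, and the carbon-chlorine bond appears on both sides of the arrow.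

Two bonds form. C8-C2 joins the carbon bearing chlorine to the alkyne carbon bearing the methylene group, and O1-C6 joins the oxygen to the alkyne carbon bearing hydrogen. C8-N5 and C2-C6, each a triple bond in the reactants, stand in the product as bonds of the new ring. What is new in `COc1ccc(C[c:2]2[cH:6][o:1][n:5][c:8]2Cl)cc1` is a five-membered ring of O1, N5, C8, C2 and C6, with both formal charges gone. Three of these atoms, C8, N5 and O1, come from the nitrile oxide, and the alkyne supplies C2 and C6. Chlorine remains on C8, the methylene group on C2 and hydrogen on C6.

The geometries come from B3LYP-D3(BJ)/def2-SVP; the barriers, electronic energies in the gas phase, count from the separated molecules. This step's barrier is 13.5 kcal/mol at M06-2X/def2-TZVP and 10.1 kcal/mol at ωB97M-V/def2-TZVP: it moves by -3.4 kcal/mol. Eight of ten of the 117 steps of its class computed alike show a move between -3.8 kcal/mol and -1.5 kcal/mol, with a median of -3.0 kcal/mol: this step lies inside that span. Add the class's median to a barrier at M06-2X/def2-TZVP: in eight of ten or more of these steps the sum lay within 1.5 kcal/mol of the barrier at ωB97M-V/def2-TZVP; on a next step of the class allow for as much. For this step the sum is 10.5 kcal/mol and the barrier at ωB97M-V/def2-TZVP 10.1 kcal/mol: 0.4 kcal/mol apart, within the allowance; taken as it is, the barrier at M06-2X/def2-TZVP misses that at ωB97M-V/def2-TZVP by 3.4 kcal/mol; this step is one of the 117 steps counted.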